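Which bonds have to be made and broken in this step, how far does its barrier differ between two kinds of calculation, and what do I allow for on a next step of the same class?

In `C[C:6](=[CH2:9])[CH3:5].C[C:8](C#N)=[CH2:2]>>C[C:8](C#N)([CH3:2])[CH2:9][C:6](C)=[CH2:5]`, the bonds to be made are C2-H5 and C9-C8, and the bond to be broken is C5-H5. What changes in this step is this: a carbon-carbon bond forms, a carbon-hydrogen bond forms, a carbon-hydrogen bond breaks, a carbon-carbon single bond becomes a double bond and two carbon-carbon double bonds become single bonds; the class of this step holds steps that start from two molecules, taken from a public data set and computed anew, that share one pattern of such changes with it. The class takes in which changing bonds share an atom and leaves out all else in a structure; in size the members go up to 10 non-hydrogen atoms.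

Take the hydrocarbon partner: C6 carries a methyl group, the methyl carbon C5 with its hydrogen H5, and a double bond to the methylene end C9. In the nitrile partner, C8 carries a methyl group and the cyano group, with a double bond to the methylene end C2. H5 passes from C5 to C2, and C9 bonds to C8, the carbon with the cyano group. C6-C5 rises to a double bond, C6-C9 drops to a single bond, and C8-C2 drops to a single bond. At the saddle point, C2, C8, C9, C6, C5 and H5 form a ring of six atoms. The product, `[CH2:5]=[C:6](C)[CH2:9][C:8](C)([CH3:2])C#N`, is one open-chain molecule: C8 now bears the cyano group, two methyl groups, one of them C2 with the former H5, and the methylene C9, and C6 bears a methyl group, C9 and a double bond to the methylene end C5.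

Counted from the separated molecules: electronic energies, gas phase, geometries from B3LYP-D3(BJ)/def2-SVP throughout. The barrier of this step: 26.8 kcal/mol at B3LYP-D3(BJ)/def2-SVP; 35.0 kcal/mol at ωB97M-V/def2-TZVP; the move, +8.2 kcal/mol. That move has a median of +8.4 kcal/mol in its class (41 steps computed alike) and runs from +7.5 kcal/mol to +10.1 kcal/mol in eight of ten: this step lies inside that span. With the median of the class added, the barrier at B3LYP-D3(BJ)/def2-SVP met the one at ωB97M-V/def2-TZVP within 1.7 kcal/mol in eight of ten or more of the counted steps; the same sum and allowance serve for a next step computed alike. Taken as it is, this step's barrier at B3LYP-D3(BJ)/def2-SVP misses the one at ωB97M-V/def2-TZVP by 8.2 kcal/mol; with the median added the sum reads 35.2 kcal/mol and misses by 0.2 kcal/mol: within the allowance. This step is itself among the 41 steps counted.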